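Bonds to make in `C/[N:4]=[N+:3](\C)[N-:8]C1CC1.C1C[CH:5]=[CH:2]O1>>C[N:4]1[N:3](C)[N:8](C2CC2)[C@@H:2]2OCC[C@H:5]12`: N4-C5 and N8-C2. The step drawn here, read from left to right, is a 1,3-dipolar cycloaddition of an azimine to an alkene. N4-N3 drops to a single bond, C5-C2 drops to a single bond, and no bond breaks outright. The azimine `C/[N:4]=[N+:3](\C)[N-:8]C1CC1` is an open chain of three nitrogens. N4 carries a methyl group and is double-bonded to N3. N3 bears the formal positive charge and another methyl group. N8 bears the formal negative charge and a cyclopropyl group. The alkene `[CH:5]1=[CH:2]OCC1` is a five-membered ring of four carbons and one oxygen. C2 is bonded to the ring oxygen, C5 to a ring methylene, and each of these two alkene carbons carries one hydrogen. In the product `C[N:4]1[C@H:5]2CCO[C@H:2]2[N:8](C2CC2)[N:3]1C` the formal charges are gone. N3, N4, N8, C2 and C5 make up a new five-membered ring, and that ring shares C5-C2 with the oxygen ring. Barriers are heights above the separated molecules; the level is B3LYP-D3(BJ)/def2-SVP throughout, and the kind of energy is electronic; the geometries are those optimised in the gas phase, and a solvent model enters by single-point energies on them. The path computed for this step runs through the endo saddle point. For this step the calculation gives a barrier of 14.3 kcal/mol in the gas phase and of 16.7 kcal/mol in a conductor-like polarizable continuum model of acetonitrile; that makes a shift of +2.4 kcal/mol. With 203 steps of this class counted, the barrier shifts by a median of +4.1 kcal/mol, in eight of ten steps by +1.7 kcal/mol to +6.3 kcal/mol; this step is one of the counted; it lies within that span. When a further step of the class is taken up, add 4.1 kcal/mol to the value in the gas phase, and the result estimates that step's barrier in the conductor-like model of acetonitrile; that estimate has a margin of 2.4 kcal/mol, the span's greatest distance from the median; no error of a continuum model is in that margin, only the spread of the shift; the margin of this class is larger than half of its median shift (2.4 kcal/mol against 4.1 kcal/mol): in eight of ten counted steps the barrier shifts the same way, by +1.7 kcal/mol at one end and +6.3 kcal/mol at the other. With this step's own numbers the rule reads 14.3 kcal/mol plus 4.1 kcal/mol, or 18.4 kcal/mol; the calculation in the conductor-like model of acetonitrile gives 16.7 kcal/mol; the two lie 1.7 kcal/mol apart, inside the margin; without the 4.1 kcal/mol of the rule the gap is 2.4 kcal/mol.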